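`O=[C:9]1[CH:6]=[C:2](c2ccccc2Cl)[CH2:5]1`

A chlorophenyl group stands on C2 and a carbonyl oxygen on C9 in this drawing: `O=[C:9]1[CH:6]=[C:2](c2ccccc2Cl)[CH2:5]1>>O=[C:9]=[CH:6][C:2](c1ccccc1Cl)=[CH2:5]`. As drawn, from left to right, this step is an electrocyclic ring opening of a cyclobutenone to a vinylketene.

On the left is a four-membered carbon ring that carries a ketone and has one double bond inside the ring. On the right the four-membered ring is gone, and the molecule is an open-chain ketene with a terminal methylene group. The two molecules are isomers, and neither carries a formal charge. The chlorine sits on the benzene ring, at the position next to the carbon joined to C2. Among the reacting atoms, C2 and C9 carry no hydrogen, C6 carries one and C5 carries two. The bond that breaks is C9-C5, between the carbonyl carbon and the methylene carbon of the ring. No new bond forms between atoms that were unconnected on the left. C9-C6 rises to a double bond, and the carbonyl carbon becomes the central carbon of the ketene. C2-C5 rises to a double bond, and C5 becomes the terminal methylene group of the vinyl part. C6-C2 drops to a single bond, and this bond links the ketene to the vinyl part.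

The two reaction energies told here are taken between the reactant and the product, each at its lowest located minimum, as the product side's energy less the reactant side's; the level is B3LYP-D3(BJ)/def2-SVP in the gas phase, for geometries and harmonic frequencies too; in this class one molecule becomes another; each species counts as an ideal gas at 1 atm, 298.15 K. The correction of this step is -2.1 kcal/mol: its reaction energy is 0.7 kcal/mol in electronic energy and -1.4 kcal/mol in free energy. The number of molecules stays the same, so translation and nearly all rotation carry over: the entropy term alone comes to -1.3 kcal/mol; zero-point energy and thermal enthalpy make up the other -0.8 kcal/mol of the correction. Over 14,077 computed steps of every class in which one molecule becomes another (up to 26 non-hydrogen atoms), 0.0 kcal/mol is the median correction, and from -1.7 kcal/mol to +2.8 kcal/mol lie four in five; where no class is known, nothing is added to the electronic reaction energy; keep a margin of 2.8 kcal/mol. Among 919 counted steps of this class the median correction is -1.8 kcal/mol; -2.7 kcal/mol to -0.9 kcal/mol holds four in five; the step told here stands inside that range. The class's rule gives a further step's reaction energy in free energy as its electronic reaction energy less 1.8 kcal/mol, give or take 0.9 kcal/mol (how far that range reaches from its median); it is the correction's spread that the margin measures: how accurate the reaction energy is at this level is another matter. Worked on this step, the rule by the count of molecules keeps 0.7 kcal/mol; computed: -1.4 kcal/mol; 2.1 kcal/mol apart, inside the count's margin of 2.8 kcal/mol. The class's rule yields 0.7 kcal/mol less 1.8 kcal/mol, that is -1.1 kcal/mol, and leaves 0.3 kcal/mol to the computed -1.4 kcal/mol: inside the class's margin of 0.9 kcal/mol; the nearer estimate is the class's.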